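On the left of the drawing stand an alcohol, an acetyl group on a ring nitrogen and a carboxylate: `CC[C@H](C1=CCCC[C@@H]1S(=O)(=O)Cc1ccc(F)cc1Cl)[OH:1].Cn1cc[n+:9]([C:5](C)=O)c1.CC(C)C(=O)[O-:4]>>CC[C@H](C1=CCCC[C@@H]1S(=O)(=O)Cc1ccc(F)cc1Cl)[O:1][C:5](C)=O.CC(C)C(=O)[OH:4].Cn1cc[n:9]c1`. O1 carries H1 and sits on a secondary carbon that also bears an ethyl group and an alkene carbon of the six-membered ring. The ring carbon next to that alkene carbon carries a sulfonyl group, and the sulfur bears a methylene linked to a benzene ring with fluorine and chlorine on it. C5 is the carbonyl carbon of the acetyl group and is bonded to N9 of the methylimidazolium ring, where the drawing puts the positive charge. O4 is an oxygen of the isobutyrate and bears the negative charge. The new bonds are O1-C5 and H1-O4; the bonds lost are C5-N9 and O1-H1.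

The change drawn is an acyl transfer from an acyl imidazolium ion to an alcohol, with a carboxylate taking the proton.

The forecaster saw the structures, the bonds that change, the method and the questions, and no number. The forecaster reasoned that the new bond to C5 needs the alcohol oxygen to become alkoxide-like. It reasoned that proton motion lets the oxygen attack, so O1-H1 should be clearly stretched at the transition state. The forecaster expected C5 to pyramidalise, which should lengthen C5-N9. The forecaster reasoned that the methylimidazole is an excellent leaving group, so C5-N9 should be loosened but unbroken at the saddle point. The forecaster reasoned that in the gas phase the isobutyrate is a strong base and the acetyl methylimidazolium a very strong electrophile. It concluded that both features should keep the barrier down.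

In the reactant the optimised structure has O1-H1 measuring 1.00 Å at the path's start and a C5-N9 distance of 1.45 Å at the path's reactant end.

Around the proton, the transition state has O1-H1 measuring 1.18 Å at the saddle point and an H1-O4 distance of 1.22 Å in the transition structure. The guess of 1.20 Å for O1-H1 lay 0.02 Å too long. Around the acetyl carbon, the computation gives C5-N9 measuring 1.49 Å at the saddle point and an O1-C5 distance of 1.97 Å in the transition state. The forecast of 1.65 Å for C5-N9 proved 0.16 Å too long.

Wiberg bond orders were taken from GFN2-xTB. The bonds at the proton come out with a bond order of 0.41 for O1-H1 at the saddle and a bond order of 0.41 for H1-O4. The bonds at the acetyl carbon come out with a bond order of 0.86 for C5-N9 and a bond order of 0.31 for O1-C5.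

How high is the climb? The neural network potential OrbMol v2 produced both geometries and energies. The potential approximates ωB97M-V with def2-TZVPD. A small network trained on like steps at the potential's target DFT level corrected each electronic energy. The scale is gas-phase electronic energy, from the reactant-side minimum; at the start of the path the molecules lie together as a single complex. This step has an activation barrier of 7.5 kcal/mol. The blind guess of 11.0 kcal/mol for the barrier came out 3.5 kcal/mol too high. Just one starting arrangement and conformer of the partners was followed.

And the products? Their optimised structure shows O1-C5 at 1.34 Å at the product end and an H1-O4 distance of 1.01 Å at the product end. The step comes out with a -24.2 kcal/mol reaction energy from the first minimum to the last, where the products remain together as one complex. The electronic energies contain no zero-point energy, and a hydrogen moves in this step. The drawing leaves out a hydrogen bond from the former H1 to N9, present at the end. The path ends with the imidazole off the carbon, and a shallow adduct in between cannot be ruled out at the reference level.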